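I start with the reactant, `C=[C:1]1C[C:6](C)=[C:7](O)[NH:5]1`. It is a five-membered ring. N5 carries a hydrogen and is bonded to both C1 and C7. C1 bears a methylene group outside the ring. C7 bears a hydroxyl group and is drawn with a double bond to C6. C6 bears a methyl group. One ring methylene links C6 back to C1.

Now the product, `[H]/[N:5]=[C:7](\O)[C@:6]1(C)C[C:1]1=C`. I go through the bonds one at a time. N5-C1 breaks, and that opens the five-membered ring. C1-C6 forms. C1, C6 and the methylene between them then make a three-membered ring, and the methylene group outside the ring stays on C1. C7-C6 drops to a single bond. N5-C7 rises to a double bond. The hydroxyl group stays on C7, the hydrogen stays on N5, and this whole unit now hangs from C6 next to the methyl group.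

At the saddle point the reacting atoms C1, C6, C7 and N5 form a ring of four atoms. That is settled. I move on to energies.

What do I want to know? How high is the barrier of this step? What does the reaction energy come to? How far does each number differ from one level to another? I need a convention before any number: barriers are counted from the minimum at the reactant end of the path; unless something else is named they are given in electronic energy, in the gas phase, at B3LYP-D3(BJ)/def2-SVP.

I take the geometry's own level as my reference. The climb comes out as a barrier in electronic energy above the minimum at the reactant end of the path at B3LYP-D3(BJ)/def2-SVP in the gas phase that comes to 77.2 kcal/mol. For the two ends of the path the calculation finds a 22.9 kcal/mol reaction energy in electronic energy between the minima at the two ends of the path at B3LYP-D3(BJ)/def2-SVP in the gas phase.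

Now I go through the single points, one name at a time. The one I take up now has a barrier in electronic energy above the minimum at the reactant end of the path at B3LYP/def2-SVP//B3LYP-D3(BJ)/def2-SVP in the gas phase that comes to 77.2 kcal/mol. Beside that number I set this: at B3LYP-D3(BJ)/def2-SVP, in electronic energy, the D3(BJ) dispersion term moves the barrier, counted from the minimum at the reactant end of the path, by 0.0 kcal/mol, which counts as about the same. The reaction energy here is a 22.8 kcal/mol reaction energy in electronic energy between the minima at the two ends of the path at B3LYP/def2-SVP//B3LYP-D3(BJ)/def2-SVP in the gas phase.

Then the next level by name. I get a barrier in electronic energy above the minimum at the reactant end of the path at M06-2X/def2-TZVP//B3LYP-D3(BJ)/def2-SVP in the gas phase that comes to 78.7 kcal/mol. Against my reference, in electronic energy in the gas phase, the change from B3LYP-D3(BJ)/def2-SVP to M06-2X/def2-TZVP//B3LYP-D3(BJ)/def2-SVP raises the barrier, counted from the minimum at the reactant end of the path, by 1.5 kcal/mol. Between the ends of the path stands a 20.0 kcal/mol reaction energy in electronic energy between the minima at the two ends of the path at M06-2X/def2-TZVP//B3LYP-D3(BJ)/def2-SVP in the gas phase.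

One level remains. Its result is a barrier in electronic energy above the minimum at the reactant end of the path at ωB97M-V/def2-TZVP//B3LYP-D3(BJ)/def2-SVP in the gas phase that comes to 78.1 kcal/mol. The ends of the path are separated by a 21.3 kcal/mol reaction energy in electronic energy between the minima at the two ends of the path at ωB97M-V/def2-TZVP//B3LYP-D3(BJ)/def2-SVP in the gas phase. Against my reference, in electronic energy in the gas phase, the change from B3LYP-D3(BJ)/def2-SVP to ωB97M-V/def2-TZVP//B3LYP-D3(BJ)/def2-SVP moves the barrier, counted from the minimum at the reactant end of the path, by 1.0 kcal/mol, which counts as about the same.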